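`N/[CH:8]=[C:7](/N)N[C:9](O)=[O:4]`

Note to self on this ring closure. Two bonds have to be made: C9-C7 forms and C8-O4 forms. Nothing is broken outright. In the drawn structures C7-C8 drops to a single bond, and C9-O4 drops to a single bond as well.

The reactant is `N/[CH:8]=[C:7](/N)N[C:9](O)=[O:4]`. C8 and C7 are the two alkene carbons, each bearing an amino group. C7 is also joined through a nitrogen to C9, the carbonyl carbon, which carries a hydroxyl group and the double bond to O4. The product is `N[C@H:8]1[O:4][C@@:9]2(O)N[C@:7]21N`. There O4 bridges C8 and C9, and C9 is bonded directly to C7, so two small rings share the C9-C7 edge: a four-membered ring of C8, O4, C9 and C7, and a three-membered ring of C9, the nitrogen and C7. At the saddle point the reacting atoms form a ring of four atoms: C7, C8, O4 and C9. The saddle point and the minima on both sides of it were optimised at B3LYP-D3(BJ)/def2-SVP; every other level is a single point on those geometries.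

Questions to keep open while reading on. How high is the barrier for closing both rings in one step? How much does that number move when the level changes? What does the dispersion term do to it? And where does the product minimum lie relative to the reactant minimum?

Convention for the energies: what follows is electronic energy at B3LYP-D3(BJ)/def2-SVP in the gas phase wherever nothing else is named, with each barrier counted from the minimum at the reactant end of the path. For the climb at the geometry's own level, the calculation gives a 76.1 kcal/mol barrier in electronic energy above the minimum at the reactant end of the path at B3LYP-D3(BJ)/def2-SVP in the gas phase. Leaving the dispersion term out, it gives a 76.6 kcal/mol barrier in electronic energy above the minimum at the reactant end of the path at B3LYP/def2-SVP//B3LYP-D3(BJ)/def2-SVP in the gas phase. The next level in line yields a 73.9 kcal/mol barrier in electronic energy above the minimum at the reactant end of the path at M06-2X/def2-TZVP//B3LYP-D3(BJ)/def2-SVP in the gas phase. The fourth level yields a 71.6 kcal/mol barrier in electronic energy above the minimum at the reactant end of the path at ωB97M-V/def2-TZVP//B3LYP-D3(BJ)/def2-SVP in the gas phase.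

Now the reaction energies, same order of levels. The calculation gives a reaction energy of 64.9 kcal/mol in electronic energy between the minima at the two ends of the path at B3LYP-D3(BJ)/def2-SVP in the gas phase. Next comes a reaction energy of 64.7 kcal/mol in electronic energy between the minima at the two ends of the path at B3LYP/def2-SVP//B3LYP-D3(BJ)/def2-SVP in the gas phase. Then the calculation gives a reaction energy of 57.8 kcal/mol in electronic energy between the minima at the two ends of the path at M06-2X/def2-TZVP//B3LYP-D3(BJ)/def2-SVP in the gas phase. The fourth value is a reaction energy of 56.9 kcal/mol in electronic energy between the minima at the two ends of the path at ωB97M-V/def2-TZVP//B3LYP-D3(BJ)/def2-SVP in the gas phase.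

Now the shifts of the barrier against the geometry's own level. On the dispersion term, the calculation finds that at B3LYP-D3(BJ)/def2-SVP, in electronic energy, the D3(BJ) dispersion term moves the barrier, counted from the minimum at the reactant end of the path, by 0.5 kcal/mol, which counts as about the same. According to the calculation, going from B3LYP-D3(BJ)/def2-SVP to M06-2X/def2-TZVP//B3LYP-D3(BJ)/def2-SVP, in electronic energy in the gas phase, lowers the barrier, counted from the minimum at the reactant end of the path, by 2.1 kcal/mol. Likewise, going from B3LYP-D3(BJ)/def2-SVP to ωB97M-V/def2-TZVP//B3LYP-D3(BJ)/def2-SVP, in electronic energy in the gas phase, lowers the barrier, counted from the minimum at the reactant end of the path, by 4.5 kcal/mol.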